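The bonds to be made and broken carry their atom labels in the reaction as drawn: `C1CC([C:8]([CH:2]=[C:10]=[O:6])=[O:5])C1.CO[C:3]#[CH:9]>>CO[c:3]1[o:5][c:8](C2CCC2)[cH:2][c:10](=[O:6])[cH:9]1`. The step drawn here, read from left to right, is a [4+2] cycloaddition of an alpha-oxoketene with an alkyne to a 4H-pyran-4-one.

Two bonds form, O5-C3 and C10-C9, and neither molecule loses a bond outright: everything else is a change of bond order between atoms that stay joined. The first molecule, `C1CC([C:8]([CH:2]=[C:10]=[O:6])=[O:5])C1`, offers a chain of four atoms, O5, C8, C2 and C10. O5 is the ketone oxygen, double-bonded to C8. C8 also carries a cyclobutyl ring of four carbons and is joined by a single bond to C2. C2 bears one hydrogen and is double-bonded to C10, the ketene carbon, which is double-bonded in turn to O6. The second molecule, `CO[C:3]#[CH:9]`, is a terminal alkyne with a triple bond between C3 and C9. C3 carries a methoxy group through its oxygen, and C9 carries a hydrogen.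

O5-C3 joins the ketone oxygen to the methoxy-bearing alkyne carbon. C10-C9 joins the ketene carbon to the hydrogen-bearing alkyne carbon. O5-C8 drops to a single bond, C2-C10 drops to a single bond, and C8-C2 rises to a double bond. C3-C9, a triple bond in the alkyne, is drawn as a double bond in the product. O6-C10 is drawn as a double bond on both sides of the arrow. What is new in `CO[c:3]1[cH:9][c:10](=[O:6])[cH:2][c:8](C2CCC2)[o:5]1` is a six-membered ring of O5, C3, C9, C10, C2 and C8, in which C3 now bears both the methoxy group and O5.

Barriers from the separated molecules, in electronic energy, in the gas phase, on geometries optimised at B3LYP-D3(BJ)/def2-SVP. This step's barrier reads 10.9 kcal/mol at M06-2X/def2-TZVP and 10.0 kcal/mol at ωB97M-V/def2-TZVP, a move by -0.9 kcal/mol. That move has a median of -1.0 kcal/mol in its class (127 steps computed alike) and runs from -1.6 kcal/mol to -0.3 kcal/mol in eight of ten: this step lies inside that span. In eight of ten or more of these steps the class's median, added to the barrier at M06-2X/def2-TZVP, gave the barrier at ωB97M-V/def2-TZVP to within 0.7 kcal/mol: on a next step of the class computed alike allow for that much. For this step the sum is 9.9 kcal/mol and the barrier at ωB97M-V/def2-TZVP 10.0 kcal/mol: 0.1 kcal/mol apart, within the allowance; taken as it is, the barrier at M06-2X/def2-TZVP misses that at ωB97M-V/def2-TZVP by 0.9 kcal/mol; this step is itself among the 127 steps counted.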